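`O=C1CC[N+:5](=[CH2:3])[N-:7]1.C/[CH:6]=[N:2]/C`

The bonds to be made are C3-N2 and N7-C6, and the reaction as drawn is `O=C1CC[N+:5](=[CH2:3])[N-:7]1.C/[CH:6]=[N:2]/C>>C[C@H:6]1[N:7]2C(=O)CC[N:5]2[CH2:3][N:2]1C`. No bond is broken outright. C3-N5 drops to a single bond, and N2-C6 drops to a single bond. As drawn, from left to right, this step is a 1,3-dipolar cycloaddition of an azomethine imine to an imine.

The first partner, `[CH2:3]=[N+:5]1CCC(=O)[N-:7]1`, is a five-membered ring that holds a carbonyl group, two methylene groups and two adjacent nitrogen atoms. In it N5 bears the formal positive charge and the exocyclic methylene carbon C3, while N7 bears the formal negative charge and is bonded to the carbonyl carbon. The second partner, `C/[CH:6]=[N:2]/C`, is an imine: C6 carries a methyl group and a hydrogen, N2 carries a methyl group, and a double bond joins the two. C3 pairs with N2 and N7 pairs with C6, so a new ring closes through C3, N2, C6, N7 and N5. The product, `C[C@@H]1N(C)CN2CCC(=O)N12`, holds two five-membered rings that share a nitrogen-nitrogen bond.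

What the drawings leave open is where on the path the transition state lies, how high it stands, and whether the two new bonds change together or one after the other. The transition state examined here is exo.

Throughout, energies are given in electronic energy at B3LYP-D3(BJ)/def2-SVP in the gas phase, unless something else is named, and a barrier is counted from the complex of the two partners. Likewise, by bond order is meant the Wiberg bond order in the IAO basis. The path runs in one stage. Where does the transition state lie? The transition state lies at 40% of the stretch of the path in which the bonds change.

The bonds to look at are C3-N2 and N7-C6. 40% into the stretch of the path in which the bonds change, the electronic energy at B3LYP-D3(BJ)/def2-SVP in the gas phase stands at 11.7 kcal/mol above the complex of the two partners; C3-N2 is 1.94 Å long (bond order 0.46), N7-C6 is 2.30 Å long (0.25). How high is the barrier for making C3-N2 and N7-C6? The calculation gives a barrier of 11.7 kcal/mol in electronic energy above the complex of the two partners at B3LYP-D3(BJ)/def2-SVP in the gas phase, beside a barrier of 14.2 kcal/mol in electronic energy above the complex of the two partners at ωB97M-V/def2-TZVP//B3LYP-D3(BJ)/def2-SVP in the gas phase. How far have C3-N2 and N7-C6 come as a pair at the transition state? The two forming bonds have made 35% of their change in bond order at the transition state, on average: by that measure (under 40% early, over 60% late) it is early; where it lies on the way, in per cent of the stretch, is another measure.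

Do C3-N2 and N7-C6 change together or one after the other? Along the path N7-C6 lags behind C3-N2. C3-N2 reaches half of its change at 43% of the stretch of the path in which the bonds change, while N7-C6 reaches half of its change at 66% of that stretch.

C3-N2 and N7-C6 come up again at a second point of the path. 76% into the stretch of the path in which the bonds change, the electronic energy at B3LYP-D3(BJ)/def2-SVP in the gas phase stands at 1.7 kcal/mol below the complex of the two partners; C3-N2 is 1.49 Å long (bond order 0.93), N7-C6 is 1.94 Å long (0.59). The point at 76% of that stretch is not the path's end: its energy stands 21.0 kcal/mol above the minimum at the product end of the path. The step has a reaction energy in electronic energy between the minima at the two ends of the path at B3LYP-D3(BJ)/def2-SVP in the gas phase that comes to -22.7 kcal/mol.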